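`C=[C:1](C)[O:9]/[C:2](C)=[N:5]/O`

The ring in which the bonds change holds four atoms at the saddle point, C1, O9, C2 and N5, and the step is `C=[C:1](C)[O:9]/[C:2](C)=[N:5]/O>>C=[C:1](C)[N:5](O)[C:2](C)=[O:9]`.

On the left, O9 bridges C1 and C2. C1 carries a methylene end and a methyl group. C2 carries a methyl group and is double-bonded to N5, which bears the hydroxy group. On the right, N5 is bonded to C1, to C2 and to the hydroxy oxygen, and O9 stands on C2 alone. Both sides hold the same atoms, so the step is a rearrangement of one molecule, and neither side as drawn contains a ring.

Four bonds are involved. C1-N5 forms and C1-O9 breaks. C2-O9 rises to a double bond, and C2-N5 drops to a single bond. C1 thus passes from O9 to N5.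

Where do the geometries come from? The saddle point and the minima on both sides were optimised at B3LYP-D3(BJ)/def2-SVP, and every other level here is a single point on those geometries. Two questions are open. How high is the climb to the saddle point, and what energy separates the two ends of the path? How far does each answer differ from level to level?

The level is B3LYP-D3(BJ)/def2-SVP in the gas phase and the energies are given in electronic energy, unless something else is named; a barrier is counted from the minimum at the reactant end of the path. The calculation finds a 46.9 kcal/mol barrier in electronic energy above the minimum at the reactant end of the path at B3LYP-D3(BJ)/def2-SVP in the gas phase. For the whole step there is a reaction energy in electronic energy between the minima at the two ends of the path at B3LYP-D3(BJ)/def2-SVP in the gas phase that comes to -13.2 kcal/mol.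

What does the dispersion term contribute to the barrier? At B3LYP-D3(BJ)/def2-SVP, in electronic energy, the D3(BJ) dispersion term moves the barrier, counted from the minimum at the reactant end of the path, by 0.5 kcal/mol, which counts as about the same. With that term left aside, the saddle point carries a 47.4 kcal/mol barrier in electronic energy above the minimum at the reactant end of the path at B3LYP/def2-SVP//B3LYP-D3(BJ)/def2-SVP in the gas phase. The whole step then has a reaction energy in electronic energy between the minima at the two ends of the path at B3LYP/def2-SVP//B3LYP-D3(BJ)/def2-SVP in the gas phase that comes to -12.3 kcal/mol.

Two further levels remain. What does M06-2X/def2-TZVP give for the climb and for the whole step? The saddle point now carries a 51.7 kcal/mol barrier in electronic energy above the minimum at the reactant end of the path at M06-2X/def2-TZVP//B3LYP-D3(BJ)/def2-SVP in the gas phase. The two ends of the path are separated by a reaction energy in electronic energy between the minima at the two ends of the path at M06-2X/def2-TZVP//B3LYP-D3(BJ)/def2-SVP in the gas phase that comes to -10.0 kcal/mol. How large is the shift against the level of the geometries? Set against B3LYP-D3(BJ)/def2-SVP, M06-2X/def2-TZVP//B3LYP-D3(BJ)/def2-SVP raises the barrier, counted from the minimum at the reactant end of the path, by 4.8 kcal/mol, both in electronic energy in the gas phase.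

And what does ωB97M-V/def2-TZVP give on these geometries? Here the saddle point carries a 48.3 kcal/mol barrier in electronic energy above the minimum at the reactant end of the path at ωB97M-V/def2-TZVP//B3LYP-D3(BJ)/def2-SVP in the gas phase. For the whole step the calculation has a reaction energy in electronic energy between the minima at the two ends of the path at ωB97M-V/def2-TZVP//B3LYP-D3(BJ)/def2-SVP in the gas phase that comes to -10.2 kcal/mol. The last question is the shift once more. Set against B3LYP-D3(BJ)/def2-SVP, ωB97M-V/def2-TZVP//B3LYP-D3(BJ)/def2-SVP raises the barrier, counted from the minimum at the reactant end of the path, by 1.4 kcal/mol, both in electronic energy in the gas phase.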